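Student: In `COC(=O)[C:6]#[N+:5][N-:7]C.c1ccc(C[C:8]#[CH:3])nc1>>COC(=O)[c:6]1[n:5][n:7](C)[cH:3][c:8]1Cc1ccccn1`, which bonds have to be made and broken, and what stands on each side?

Tutor: The two bonds to make are C6-C8 and N7-C3, and the drawing marks none as broken. The step drawn here, read from left to right, is a 1,3-dipolar cycloaddition of a nitrile imine to an alkyne. The left side holds two separate molecules. The nitrile imine `C[N-:7][N+:5]#[C:6]C(=O)OC` joins C6, N5 and N7 in a chain, with a triple bond C6-N5 and a single bond N5-N7. As drawn, N5 carries a positive formal charge and N7 a negative one. C6 bears a methyl ester group, and N7 bears a methyl group. The alkyne `[CH:3]#[C:8]Cc1ccccn1` has its triple bond between C8 and C3. C3 is the terminal carbon, with one hydrogen, and C8 bears a methylene group that links it to a pyridine ring, at the ring carbon next to the ring nitrogen. The right side holds one molecule, `COC(=O)[c:6]1[n:5][n:7](C)[cH:3][c:8]1Cc1ccccn1`, whose five-membered pyrazole ring runs C6, N5, N7, C3, C8. The ester-bearing C6 is now bonded to C8, the carbon with the methylene group, and the methyl-bearing N7 to the terminal C3. C6-N5 and C8-C3, both triple bonds on the left, are ring bonds on the right. Neither N5 nor N7 carries a formal charge in the product as drawn.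

In this class two molecules become one; the two reaction energies told here are taken between the separate, relaxed molecules of the two sides, as the product side's energy less the reactant side's; a single level serves throughout, B3LYP-D3(BJ)/def2-SVP in the gas phase, for geometries and harmonic frequencies too. The correction of this step is +6.1 kcal/mol: its reaction energy is -115.9 kcal/mol in electronic energy and -109.8 kcal/mol with zero-point energy. The correction is a change in zero-point energy, the energy that every vibration keeps even at absolute zero: where two molecules join, part of their translation and rotation turns into new vibrations, which add to the product side's zero-point energy. Class aside, over 22,029 computed steps in which two molecules become one, none larger than 28 non-hydrogen atoms, +4.5 kcal/mol is the median correction, and from +3.4 kcal/mol to +5.6 kcal/mol lie four in five; so a step of no known class is estimated by its electronic reaction energy plus 4.5 kcal/mol, with 1.1 kcal/mol as the margin. That margin comes from the classes counted, most of them cycloadditions, and holds less often outside them. In this class by itself 384 steps are counted: a median correction of +5.8 kcal/mol, with four in five from +5.3 kcal/mol to +7.0 kcal/mol; this step lies inside that range. With the class known, add 5.8 kcal/mol to a further step's electronic reaction energy to get the one with zero-point energy, with a margin of 1.2 kcal/mol, that range's farthest reach from its median; the margins told here describe the correction's spread, not the reaction energy's accuracy. For this step the count of molecules alone leads to -111.4 kcal/mol, the calculation to -109.8 kcal/mol: a gap of 1.6 kcal/mol, outside the count's margin of 1.1 kcal/mol. With the class's median instead, -115.9 kcal/mol plus 5.8 kcal/mol makes -110.1 kcal/mol, 0.3 kcal/mol away from the computed -109.8 kcal/mol, inside the class's margin of 1.2 kcal/mol; of the two the class's rule lands nearer.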